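Two reactions: the cyano member, `N#C[C:3]#[N+:2][O-:8].C/[CH:7]=[CH:5]\C#N>>C[C@@H:7]1[O:8][N:2]=[C:3](C#N)[C@@H:5]1C#N`, and the methoxy member, `N#C[C:3]#[N+:2][O-:8].CO/[CH:5]=[CH:7]\C>>CO[C@@H:5]1[C:3](C#N)=[N:2][O:8][C@@H:7]1C`.

One class holds both reactions shown: taken from left to right as drawn, either one is a 1,3-dipolar cycloaddition of a nitrile oxide to an alkene.

One group separates the two reactions: C5 of the alkene bears a cyano group in the cyano member and a methoxy group in the methoxy member. On the left-hand side of each stand two separate molecules. One is the nitrile oxide, with the chain C3, N2, O8, a cyano group on C3, a formal positive charge on N2 and a formal negative charge on O8. The other is the alkene, with C5 doubly bonded to C7 and a methyl group on C7. On the right-hand side of each stands one molecule, a ring of five atoms: O8, N2, C3, C5 and C7, with no formal charges. The right-hand side has two bonds that the left-hand side lacks, C3-C5 and O8-C7. No connection between two atoms is gone. C5-C7 drops to a single bond, and the triple bond drawn between C3 and N2 is a double bond on the right-hand side. The changed group stands on C5 on both sides, so it sits on an atom whose bonds change. On the left-hand side it is attached to an alkene carbon; on the right-hand side it is attached to a ring carbon joined to C3 and C7. The cyano member attaches it through carbon, the methoxy member through oxygen.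

The same structures, those optimised at B3LYP-D3(BJ)/def2-SVP, are used at both levels; gas phase and electronic energy are common to the four reaction energies; both reaction energies are defined alike: the difference between the separate, relaxed molecules of the two sides, with the left-hand side subtracted; two reaction energies within 1.0 kcal/mol of each other are too close to call; otherwise the more negative one is named as the lower.

Taken at B3LYP-D3(BJ)/def2-SVP, the reaction energy is -34.2 kcal/mol in the cyano member's case and -41.5 kcal/mol in the methoxy member's, so that the methoxy member lies 7.3 kcal/mol lower.

At ωB97M-V/def2-TZVP, -45.1 kcal/mol is computed as the reaction energy of the cyano member, -51.7 kcal/mol as that of the methoxy member: the methoxy member is lower in reaction energy by 6.6 kcal/mol.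

On paper, the methoxy member's reaction forwards and the cyano member's backwards add up to an exchange, whose energy is the methoxy member's reaction energy less the cyano member's.

On going from B3LYP-D3(BJ)/def2-SVP to ωB97M-V/def2-TZVP the reaction energy of the cyano member shifts by -10.9 kcal/mol, the one of the methoxy member by -10.2 kcal/mol; with its sign, the difference is -7.3 kcal/mol before and -6.6 kcal/mol after the change, 0.7 kcal/mol apart.

The count for this class covers 935 pairs built from 1,017 reactions: a pair's difference changes by a median of 0.5 kcal/mol, against 7.1 kcal/mol for a reaction energy alone, both as sizes; in eight pairs out of ten the change is 1.1 kcal/mol or less; of 676 pairs with a lower member at B3LYP-D3(BJ)/def2-SVP, that member is still the lower at ωB97M-V/def2-TZVP in 588, the other one in none, and the call is too close in 88; this pair is one of the pairs counted for the class.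

For one more pair from the class, no correction is applied: the difference at B3LYP-D3(BJ)/def2-SVP is taken over at ωB97M-V/def2-TZVP, and eight times out of ten that misses by 1.1 kcal/mol or less; in 588 of the 676 ranked pairs the lower member stays the same; one reaction energy alone shifts by 7.1 kcal/mol in the median, at least double the 0.5 kcal/mol of a difference; the 1.1 kcal/mol reflects how the differences scatter, not how accurate either level is.

This pair's own difference changes by 0.7 kcal/mol between the two settings, within the rule's 1.1 kcal/mol; at B3LYP-D3(BJ)/def2-SVP as at ωB97M-V/def2-TZVP, the lower reaction energy belongs to the methoxy member.

How often such an estimate holds was counted on some computed cases of the class; for further cases it may hold less often.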